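`C=[C-:6][N@@H+:7](N)[CH2:1][CH:4]=[CH2:8]`

What has to happen to the bonds? C4-C6 forms, C8-C1 forms and C1-N7 breaks, and the C4-C8 double bond of the allyl group drops to a single bond. The labelled reaction is `C=[C-:6][N@@H+:7](N)[CH2:1][CH:4]=[CH2:8]>>C=[C:6]([CH:4]1[CH2:8][CH2:1]1)[NH:7]N`.

In the reactant `C=[C-:6][N@@H+:7](N)[CH2:1][CH:4]=[CH2:8]`, N7 carries a formal positive charge and four substituents: a hydrogen, an amino group, the carbanionic vinyl carbon C6 and the allylic methylene C1. C6 bears the formal negative charge and is directly bonded to N7. The allyl chain runs from C1 through C4 to the terminal methylene C8. In the product `C=[C:6]([NH:7]N)[CH:4]1[CH2:8][CH2:1]1`, C1, C4 and C8 make up a cyclopropane ring, and that ring hangs on C6 through C4. N7 and C6 are both drawn there free of formal charge. At the saddle point the reacting atoms form a ring of five atoms.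

The structures tell which bonds change. They do not tell how high the climb is, and a number for it means nothing until its conventions are fixed. What is counted, from where, and at which level was the geometry found? Here barriers are counted from the minimum at the reactant end of the path; unless something else is named they are given in electronic energy, in the gas phase, at B3LYP-D3(BJ)/def2-SVP.

How high, then, is the barrier at the geometry's own level? The calculation gives a 33.8 kcal/mol barrier in electronic energy above the minimum at the reactant end of the path at B3LYP-D3(BJ)/def2-SVP in the gas phase. And where does the path end? The calculation gives a reaction energy in electronic energy between the minima at the two ends of the path at B3LYP-D3(BJ)/def2-SVP in the gas phase that comes to -61.0 kcal/mol.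

A sceptic now asks how much of this belongs to the step and how much to the level. What comes out at the next level by name? The calculation gives a 34.2 kcal/mol barrier in electronic energy above the minimum at the reactant end of the path at B3LYP/def2-SVP//B3LYP-D3(BJ)/def2-SVP in the gas phase. As for the difference, set against B3LYP-D3(BJ)/def2-SVP, B3LYP/def2-SVP//B3LYP-D3(BJ)/def2-SVP moves the barrier, counted from the minimum at the reactant end of the path, by 0.4 kcal/mol, which counts as about the same, both in electronic energy in the gas phase. For the two ends of the path the calculation gives a reaction energy in electronic energy between the minima at the two ends of the path at B3LYP/def2-SVP//B3LYP-D3(BJ)/def2-SVP in the gas phase that comes to -61.2 kcal/mol.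

What does the remaining level say of the same saddle point? The calculation gives a 37.5 kcal/mol barrier in electronic energy above the minimum at the reactant end of the path at ωB97M-V/def2-TZVP//B3LYP-D3(BJ)/def2-SVP in the gas phase. For the ends of the path it gives a reaction energy in electronic energy between the minima at the two ends of the path at ωB97M-V/def2-TZVP//B3LYP-D3(BJ)/def2-SVP in the gas phase that comes to -58.6 kcal/mol. How far is this barrier from the starting value? In the calculation, set against B3LYP-D3(BJ)/def2-SVP, ωB97M-V/def2-TZVP//B3LYP-D3(BJ)/def2-SVP raises the barrier, counted from the minimum at the reactant end of the path, by 3.7 kcal/mol, both in electronic energy in the gas phase.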